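`C[SiH:4](C)[O:8]/[CH:7]=[CH:6]\[CH:9]=[N:2]\c1ccccc1F`

Both reactants are drawn with the same chain: a silicon atom Si4 carrying two methyl groups and a hydrogen sits on O8, and O8 is followed by C7, C6, C9 and the imine nitrogen N2. The 2-fluorophenyl member is `C[SiH:4](C)[O:8]/[CH:7]=[CH:6]\[CH:9]=[N:2]\c1ccccc1F`, and the cyclopropyl member is `C[SiH:4](C)[O:8]/[CH:7]=[CH:6]\[CH:9]=[N:2]\C1CC1`. The one group that differs stands directly on N2, an atom that gains a bond. In the step, N2-Si4 forms and O8-Si4 breaks. C7-O8 and C6-C9 rise to double bonds, and N2-C9 and C6-C7 drop to single bonds.

What should the group on N2 do to the barrier? The forecaster reasoned that the nitrogen carrying the cyclopropyl group would keep its lone pair localized and attack Si4 readily. It expected the aryl ring of the other member to conjugate with that lone pair. The ortho fluorine should pull electron density out of the ring and leave the nitrogen still less nucleophilic. The forecaster also thought that bonding to silicon would cost the aryl member its conjugation. It concluded that the cyclopropyl member would have the lower barrier, and it guessed a size for the gap.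

What follows is electronic energy at ωB97M-V/def2-TZVP on geometries from B3LYP-D3(BJ)/def2-SVP in the gas phase wherever nothing else is named, with each barrier counted from the reactant at its lowest located minimum. The blind forecast that the cyclopropyl member would have the lower barrier does not hold: the barrier in electronic energy above the reactant at its lowest located minimum at ωB97M-V/def2-TZVP//B3LYP-D3(BJ)/def2-SVP in the gas phase for the cyclopropyl member, 8.0 kcal/mol, is higher than that for the 2-fluorophenyl member, 6.5 kcal/mol. As to the size, the blind forecast of 3.0 kcal/mol for the gap by which the cyclopropyl member would lie below the other, both barriers taken in electronic energy above the reactant at its lowest located minimum at ωB97M-V/def2-TZVP//B3LYP-D3(BJ)/def2-SVP in the gas phase, came out 4.5 kcal/mol too large. Set side by side, the barrier in electronic energy above the reactant at its lowest located minimum at ωB97M-V/def2-TZVP//B3LYP-D3(BJ)/def2-SVP in the gas phase of the 2-fluorophenyl member lies 1.5 kcal/mol below that of the cyclopropyl member.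

What does each transition state look like at the bonds that change? The varied group stands on N2. The bond to ask about is N2-Si4. Bond orders are Wiberg bond orders in the IAO basis, at B3LYP-D3(BJ)/def2-SVP. N2-Si4 stands at 61% of its change in bond order at the transition state of the 2-fluorophenyl member, and N2-Si4 stands at 56% of its change in bond order at the transition state of the cyclopropyl member.

The other end of the shift is O8-Si4. The two members are about the same in the share of its change in bond order that O8-Si4 has made and the synchronicity, all at the transition state. Each member's own two bonds come next. At the transition state of the 2-fluorophenyl member, N2-Si4 is further along than O8-Si4, and N2-Si4 is further along than O8-Si4 at the transition state of the cyclopropyl member.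

How much of the whole change is done at the saddle point? The two forming and breaking bonds have made 49% of their change in bond order on average at the transition state of the 2-fluorophenyl member, and the two forming and breaking bonds have made 44% of their change in bond order on average at the transition state of the cyclopropyl member. Where on the path does that saddle point stand? The transition state is central in both members.

Where does the step end? The reaction energy in electronic energy between the separate, relaxed molecules of the two sides at ωB97M-V/def2-TZVP//B3LYP-D3(BJ)/def2-SVP in the gas phase for the cyclopropyl member, 2.6 kcal/mol, and that for the 2-fluorophenyl member, 2.6 kcal/mol, are about the same.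

How far does the difference between the barriers hang on the method? The barrier in electronic energy above the reactant at its lowest located minimum at B3LYP-D3(BJ)/def2-SVP in the gas phase for the cyclopropyl member, 6.0 kcal/mol, and that for the 2-fluorophenyl member, 6.9 kcal/mol, are about the same.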